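Which bonds change in the step `[CH2:9]=[CH:3]C(C)(c1c(cc(c(c1)CCCc1cc(c2OC(CCc2c1CC=C(C)C)(C)C)O)O)O)C.[C:5](C1CCCCC1)#[N+:8][O-:1]>>C1CCCCC1[C:5]1[CH2:9][C@H:3]([O:1][N:8]=1)C(C)(c1cc(CCCc2c(c3CCC(C)(C)Oc3c(c2)O)CC=C(C)C)c(O)cc1O)C`, how far have they changed at the saddle point, and how high does the barrier lie?

The two alkene carbons of the substrate differ. C9 is a terminal methylene. C3 bears one hydrogen and is joined to a quaternary carbon, which holds two methyl groups and a benzene ring with two hydroxyl groups. In the cyclohexyl nitrile oxide, C5 carries the cyclohexyl ring, N8 bears the formal positive charge and O1 the formal negative charge. As drawn, the step is a cycloaddition of a nitrile oxide to a terminal alkene.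

Two bonds form: C9-C5 and C3-O1. The C9-C3 double bond becomes single. C5-N8 is a triple bond in the reactant and a double bond in the product. The product holds a new five-membered ring. The source of both geometries and energies is OrbMol v2, a neural network potential. The potential aims to copy ωB97M-V/def2-TZVPD. Energies and geometries both include a correction from a small network trained on like steps at the potential's target DFT level.

How far apart are the atoms of the new bonds at the saddle point? The optimised structure has 2.17 Å for C9-C5 and 2.36 Å for C3-O1 at the saddle point. Set beside these are a C9-C5 distance of 1.50 Å at the path's product end and a C3-O1 distance of 1.45 Å at the path's product end.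

GFN2-xTB provided the Wiberg bond orders and the charges. How much bonding do those distances carry? The computation shows a C9-C5 bond order of 0.26 in the transition structure and a C3-O1 bond order of 0.16. And the bonds of the alkene and the nitrile oxide? Next come a C9-C3 bond order of 1.69, a C5-N8 bond order of 2.14 and an N8-O1 bond order of 1.30.

Which partner gives electrons? In the calculation, the substrate has given up electron density at the transition state, and the cyclohexyl nitrile oxide has taken up electron density at the saddle point.

How high is the barrier, and where does the step finish? For the energies, the scale is gas-phase electronic energy, from the complex of both partners. The climb comes out as a barrier of 15.7 kcal/mol. For the whole step, the computed result is a reaction energy of -46.3 kcal/mol between the path's two minima. Just one starting conformer and arrangement of the partners was followed. A hydrogen bond that is not drawn joins a hydroxyl hydrogen to O1 at all three points.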